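`[OH+]=C([C:2](C(F)(F)F)=[CH2:5])[C:9](C(F)(F)F)=[CH2:6]`

Trifluoromethyl groups sit on C2 and on C9, the two inner alkene carbons of the reaction as drawn, `[OH+]=C([C:2](C(F)(F)F)=[CH2:5])[C:9](C(F)(F)F)=[CH2:6]>>OC1=[C:9](C(F)(F)F)[CH2:6][CH2:5][C+:2]1C(F)(F)F`. As drawn, from left to right, this step is a Nazarov cyclisation.

The reactant `[CH2:5]=[C:2](C(=[OH+])[C:9](=[CH2:6])C(F)(F)F)C(F)(F)F` is a protonated ketone whose carbon skeleton runs as a chain of five atoms: C5, C2, the carbonyl carbon, C9 and C6. The carbonyl carbon stands in the middle of that chain and has no label of its own; its oxygen bears a hydrogen and the formal positive charge. Each of C2 and C9 is bonded to the carbonyl carbon, to a trifluoromethyl group and, by a double bond, to a methylene end: C5 on one arm, C6 on the other. The two arms are identical as drawn, and C5 and C6 each carry two hydrogens and no other substituent.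

C5-C6 forms, joining the two methylene ends. C5-C2 drops to a single bond. C9-C6 drops to a single bond.

The product `OC1=[C:9](C(F)(F)F)[CH2:6][CH2:5][C+:2]1C(F)(F)F` contains a new five-membered carbocycle made up of C2, C5, C6, C9 and the former carbonyl carbon. That carbon now carries a hydroxyl group and a double bond to C9, which keeps its trifluoromethyl group. C5 and C6 are now ring methylene groups. The formal positive charge stands on C2, which bears the other trifluoromethyl group and lies next to the hydroxyl-bearing ring carbon.

Barriers from the reactant at its lowest located minimum, in electronic energy, in the gas phase, on geometries optimised at B3LYP-D3(BJ)/def2-SVP. The barrier of this step: 20.0 kcal/mol at B3LYP-D3(BJ)/def2-SVP; 19.4 kcal/mol at ωB97M-V/def2-TZVP; the move, -0.6 kcal/mol. Of its class 130 steps are computed alike: for them that move has a median of -1.2 kcal/mol, and eight of ten lie between -3.5 kcal/mol and +0.6 kcal/mol: this step lies inside that span. Add the class's median to a barrier at B3LYP-D3(BJ)/def2-SVP: in eight of ten or more of these steps the sum lay within 2.3 kcal/mol of the barrier at ωB97M-V/def2-TZVP; on a next step of the class allow for as much. This step's own sum, 18.8 kcal/mol, misses its barrier at ωB97M-V/def2-TZVP by 0.6 kcal/mol: within the allowance; taken as it is, the barrier at B3LYP-D3(BJ)/def2-SVP misses that at ωB97M-V/def2-TZVP by 0.6 kcal/mol; this step is one of the 130 steps counted.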